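`C=C(C)N(C)[N:6]=[C:9]=N.[CH4:2]`

Start with what sits around the reacting atoms in the drawing: N6 is an end nitrogen of a carbodiimide and is bonded to a further nitrogen that carries a methyl group and an isopropenyl group, C9 is the central carbon of that carbodiimide, and the partner is plain methane: `C=C(C)N(C)[N:6]=[C:9]=N.[CH4:2]>>[H]/N=[C:9](\[NH:6]N(C)C(=C)C)[CH3:2]`. The bonds that change in this step: a carbon-carbon bond forms, a hydrogen-nitrogen bond forms, a carbon-hydrogen bond breaks and a carbon-nitrogen double bond becomes a single bond; the members of its class, steps that start from two molecules, drawn from a public data set and recomputed here, share this pattern. Of a structure only the changing bonds, and which of them have an atom in common, decide on membership; 10 non-hydrogen atoms is the largest member's size.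

Now the two molecules one by one. The carbodiimide is an open chain: the nitrogen with its methyl and isopropenyl groups, then N6, then C9, then a terminal nitrogen with one hydrogen. N6 has no hydrogen on it. C9 has no hydrogen and no carbon on it, only its two double bonds to nitrogen. In methane, C2 carries H2 and three further hydrogens. C2-H2 breaks, and its two atoms end up on the two ends of the N6-C9 double bond: N6-H2 forms and C2-C9 forms. N6-C9 drops to a single bond in the same step. At the saddle point C2, H2, N6 and C9 form a ring of four atoms. In the product, C9 bears a methyl group, which is C2 with its three hydrogens, along with a single bond to N6 and a double bond to the terminal nitrogen. N6 now bears the former H2.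

The two barriers told here count from the separated molecules; in this class two molecules meet at the saddle point; all at B3LYP-D3(BJ)/def2-SVP, geometries and harmonic frequencies too, as ideal gases at 298.15 K and 1 atm each. From electronic to Gibbs free energy a barrier adds three changes: zero-point energy, thermal enthalpy, and entropy times minus the temperature. This step has an electronic barrier of 69.0 kcal/mol; in free energy it stands at 75.9 kcal/mol: a correction of +6.9 kcal/mol. At the saddle point the two partners travel and tumble as one body; the free motion that is lost shows in the entropy term, +9.8 kcal/mol by itself. In the 75 steps counted for this class the median correction is +9.0 kcal/mol, four in five from +7.4 kcal/mol to +11.2 kcal/mol; this step's correction lies under that range. An estimate for a further step of the class: its electronic barrier and 9.0 kcal/mol on top, give or take 2.2 kcal/mol; at least four counted steps in five bear that out. Here: 69.0 kcal/mol plus 9.0 kcal/mol makes 78.0 kcal/mol, against 75.9 kcal/mol computed: 2.1 kcal/mol apart, inside the margin; the margin is the longer of that range's two sides from the median, so a step beyond the end nearer the median can still lie inside it.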